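Student: When the nitroso group in `CC(=O)CN=O` moves from carbon to oxygen, where along the way do the bonds change, and how high is the climb?

Tutor: Let us begin with what the drawing shows. In the labelled reactant `C[C:9](=[O:2])[CH2:6][N:4]=O`, the methylene carbon C6 carries the nitroso nitrogen N4 and is joined to the carbonyl carbon C9. C9 bears a methyl group and the carbonyl oxygen O2. In the product `C[C:9]([O:2][N:4]=O)=[CH2:6]`, N4 is attached to O2, and C6 is a terminal methylene end. So C6-N4 breaks and N4-O2 forms. C6-C9 rises to a double bond, and C9-O2 drops to a single bond. The reacting atoms C6, C9, O2 and N4 form a ring of four atoms at the transition state.

What would one expect from the structures alone? The forecaster reasoned that the bond from C6 to the nitroso nitrogen should be weak. It reasoned that the neighbouring carbonyl would weaken it further, since the fragment left at C6 could spread its electron density through C9 onto O2. The forecaster thought that the nitroso nitrogen could tolerate being partly detached. It therefore expected C6-N4 to change before N4-O2, with the new bond expected on the descent. The forecaster pictured a path that would run in two stages over a single saddle. That saddle was expected to be central. The forecaster judged that the cost should lie near the dissociation energy of the weak bond, and it expected the attraction to O2 to offset some of that.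

Now we walk the computed path from the reactant end. Two conventions come before any number. On energies: unless something else is named, an energy here is an electronic energy at B3LYP-D3(BJ)/def2-SVP in the gas phase, and a barrier is counted from the minimum at the reactant end of the path. On bonding: bond orders are Wiberg bond orders in the IAO basis and charges are IAO charges.

Look at the four reacting atoms at the start of the bond changes, and ask how close N4 stands to O2 while it is still attached to C6. In the calculation, 2% into the stretch of the path in which the bonds change, the electronic energy at B3LYP-D3(BJ)/def2-SVP in the gas phase stands at 9.3 kcal/mol above the minimum at the reactant end of the path; N4-O2 is 2.55 Å long (bond order 0.04), C6-N4 is 1.64 Å long (0.87).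

Next, where is the top of the path? The calculation finds that the transition state lies at 48% of the stretch of the path in which the bonds change. The blind forecast that the transition state would be central holds: judged by how far the bond changes have come, the transition state is central.

How high is that top? The path's own level yields a barrier of 29.8 kcal/mol in electronic energy above the minimum at the reactant end of the path at B3LYP-D3(BJ)/def2-SVP in the gas phase. Single-point energies on the same geometries yield a barrier of 36.5 kcal/mol in electronic energy above the minimum at the reactant end of the path at ωB97M-V/def2-TZVP//B3LYP-D3(BJ)/def2-SVP in the gas phase. As for the height, the blind forecast of 38.0 kcal/mol for the barrier in electronic energy above the minimum at the reactant end of the path at B3LYP-D3(BJ)/def2-SVP in the gas phase came out 8.2 kcal/mol too high.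

Now pass over the saddle toward the product and look at the same two distances again, asking what remains between C6 and N4 and what has appeared between N4 and O2. On this side, 76% into the stretch of the path in which the bonds change, the electronic energy at B3LYP-D3(BJ)/def2-SVP in the gas phase stands at 26.5 kcal/mol above the minimum at the reactant end of the path; N4-O2 is 1.61 Å long (bond order 0.74), C6-N4 is 2.74 Å long (0.05).

Do the two bonds change one by one? Each has a computed midpoint. For the breaking bond, C6-N4 is half changed at 32% of the stretch of the path in which the bonds change. For the forming bond, N4-O2 is half changed at 55% of that stretch. Turning to the sequence: the blind forecast that C6-N4 would change before N4-O2 along the path has the numbers leaning in its favour: they put C6-N4 ahead, though not by enough on every measure for a firm call.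

One question is left, the overall form of the path. The forecast that the path would run in two stages holds: the path runs in two stages through a single transition state, with no minimum between them.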